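`CC1(C)C=N[N@+:9]2(C)[CH-:2][C@H:5]12`

The bonds to be broken and remade, N9-C5 and C2-C5, stand in the reaction `CC1(C)C=N[N@+:9]2(C)[CH-:2][C@H:5]12>>CC1(C)C=N[N:9](C)[CH:2]=[CH:5]1`. The steps of one class all share one pattern of changing bonds between the same elements; in this step a carbon-nitrogen bond breaks and a carbon-carbon single bond becomes a double bond; the members are steps that start from one molecule, taken from a public data set and computed anew. Of a structure only the changing bonds, and which of them have an atom in common, decide on membership; 10 non-hydrogen atoms is the largest member's size.

The reactant is a neutral bicycle with formal charges of opposite sign on neighbouring atoms: a five-membered ring and a three-membered ring share the N9-C5 bond. The five-membered ring runs from N9 to a second nitrogen, which is joined by a double bond to a ring carbon bearing one hydrogen; that carbon is bonded to a quaternary carbon with two methyl groups, and the quaternary carbon closes the ring at C5. The three-membered ring consists of N9, C2 and C5. N9 bears a methyl group and the formal positive charge, and its four neighbours are the methyl carbon, the second nitrogen, C2 and C5. C2 bears one hydrogen and the formal negative charge. C5 bears one hydrogen and is bonded to the quaternary carbon. At the saddle point N9, C2 and C5 form a ring of three atoms. The product has one six-membered ring holding both nitrogens side by side, N9-C5 is lost, and C2-C5 rises to a double bond with one hydrogen on each of its carbons; N9 is a neutral nitrogen bearing its methyl group and bonded to C2, and the formal charges are gone.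

The two barriers are taken from the minimum at the reactant end of the path; one level serves throughout, B3LYP-D3(BJ)/def2-SVP, for geometries and harmonic frequencies too; free energies are for an ideal gas at 1 atm, 298.15 K; in this class one molecule passes through the saddle point. A Gibbs free energy of activation adds to the electronic barrier the changes in zero-point energy, thermal enthalpy and, times minus the temperature, entropy. In electronic energy the barrier is 14.4 kcal/mol, in free energy 13.0 kcal/mol: this step's correction comes to -1.4 kcal/mol. One molecule keeps its translation and nearly all its rotation: the entropy term alone comes to -0.1 kcal/mol. The class is counted over 74 steps: their median correction is -1.0 kcal/mol, and four in five of them fall between -1.6 kcal/mol and -0.5 kcal/mol; the step told here lies inside that range. On a further step of the class take 1.0 kcal/mol off the electronic barrier and keep a margin of 0.6 kcal/mol: that held in at least four of five counted steps. For this step the median correction gives 13.4 kcal/mol, the computed barrier 13.0 kcal/mol: a gap of 0.4 kcal/mol, inside the margin.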